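Reading `C[C@@:7]12[N:6]=[N:4][C@@H:11]([N:8]=[N:3]1)[C:1](C)=[C:9]2C(F)(F)F>>C[c:7]1[n:6][n:4][cH:11][c:1](C)[c:9]1C(F)(F)F.[N:8]#[N:3]` from left to right, the two bonds that have to break are C7-N3 and N8-C11, and what has to be made is a triple bond between N3 and N8 and new multiple bonding at C7 and C11. As drawn, from left to right, this step is a retro-Diels-Alder loss of dinitrogen from the bicyclic adduct of an azine and an alkyne. The reactant `C[C:1]1=[C:9](C(F)(F)F)[C@:7]2(C)[N:6]=[N:4][C@H:11]1[N:8]=[N:3]2` is a bicycle whose bridgehead carbons are C7 and C11, linked by three bridges of two atoms: N6 and N4, N3 and N8, and C9 and C1, each pair doubly bonded. C7 carries a methyl group and is bonded to N3, N6 and C9. C11 carries a hydrogen and is bonded to N8, N4 and C1. On the carbon bridge, C1 bears a methyl group and C9 a trifluoromethyl group. With C7-N3 and N8-C11 lost, N3 and N8 bear only each other and form `N#N`. What is new in `C[c:1]1[cH:11][n:4][n:6][c:7](C)[c:9]1C(F)(F)F` is a six-membered pyridazine ring of C7, N6, N4, C11, C1 and C9, in which C7 bears its methyl group and C11 its hydrogen, each beside two ring neighbours; C7-N6, C7-C9, C11-N4 and C11-C1 gain double-bond character. Gas phase, electronic energies, barriers from the reactant at its lowest located minimum; the geometries come from B3LYP-D3(BJ)/def2-SVP. The barrier of this step: 1.4 kcal/mol at B3LYP-D3(BJ)/def2-SVP; 0.8 kcal/mol at B3LYP-D3(BJ)/def2-TZVP; the move, -0.6 kcal/mol. That move has a median of -0.5 kcal/mol in its class (54 steps computed alike) and runs from -0.6 kcal/mol to -0.4 kcal/mol in eight of ten: this step lies at the lower edge of that span. For a next step computed alike, put the B3LYP-D3(BJ)/def2-TZVP barrier at the B3LYP-D3(BJ)/def2-SVP barrier plus the class's median, allowance 0.1 kcal/mol: in the class itself that held for eight of ten or more of the steps. If nothing is added, this step's barrier at B3LYP-D3(BJ)/def2-SVP is 0.6 kcal/mol off the one at B3LYP-D3(BJ)/def2-TZVP; the sum with the median is 0.9 kcal/mol, 0.1 kcal/mol the distance left: within the allowance. This step is itself among the 54 steps counted.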